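The reaction is `[CH:4]#[N+:3][NH-:6].COC[CH:1]=[CH2:8]>>COC[C@H:1]1[CH:4]=[N:3][NH:6][CH2:8]1`. On the three-atom partner, `[CH:4]#[N+:3][NH-:6]`, each end atom carries a single hydrogen and no other substituent. C4 is joined to N3 by a triple bond, and N6 is joined to N3 by a single bond. As drawn, N3 bears a formal positive charge and N6 a formal negative charge. On the other partner, `[CH2:8]=[CH:1]COC`, a carbon-carbon double bond joins C1 and C8. C1 carries one hydrogen and the methoxymethyl group, a methylene linked through oxygen to a methyl group. C8 is a methylene end with two hydrogens and no substituent. The ether oxygen stands two bonds from C1 and takes no part in the bonds that change. The product, `COC[C@H:1]1[CH:4]=[N:3][NH:6][CH2:8]1`, shows which ends meet: C4 is bonded to C1, and N6 is bonded to C8. These are the two new bonds, C4-C1 and N6-C8, and they link the partners at both ends. The ring of the product runs from C1 through C4, N3, N6 and C8 back to C1. At the transition state the reacting atoms form a ring of five atoms. C4-N3 drops to a double bond, the one double bond of the product ring. C1-C8 drops to a single bond. N3 and N6 remain bonded to each other, N6 keeps its hydrogen, and the product carries no formal charges. C1 ends as a stereocentre with four different neighbours: a hydrogen, the methoxymethyl group, C4 and C8. The methoxymethyl group therefore stands on the ring carbon next to C4, and the methylene C8 stands next to N6. How high is the barrier of this step?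

Each number in a solvent rests on single points at the gas-phase geometries, in electronic energy at B3LYP-D3(BJ)/def2-SVP, and is set against the gas phase; the barrier is counted from the complex of the two partners; up to 0.5 kcal/mol counts as about the same. The calculation gives a barrier of 10.9 kcal/mol in the gas phase. For acetonitrile, the conductor-like model raises the barrier by 1.6 kcal/mol; SMD raises it by 1.0 kcal/mol. For toluene, the conductor-like model raises the barrier by 0.9 kcal/mol; SMD raises it by 0.2 kcal/mol: the second counts as about the same as in the gas phase. In the conductor-like model the barrier comes out 0.7 kcal/mol higher in acetonitrile than in toluene. Charges are IAO charges. The labelled atoms are C4, N3 and N6 of the three-atom partner and C1 and C8 of the other partner; at them C4-C1 and N6-C8 form, C4-N3 drops to a double bond and C1-C8 drops to a single bond. The labelled atoms bear 0.20 e less charge, whatever its sign, at the transition state than at the reactant end of the path. Take 100 steps computed alike whose labelled atoms bear over 0.10 e less charge, signs aside, at the transition state: acetonitrile in the conductor-like model lowers the barrier in 31 of them, leaves it about the same in 37 and raises it in 32; this step is among the 32 with the higher barrier; in SMD acetonitrile raises this step's barrier.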